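`CC(C)O[CH2:1][CH2:6][O:2][C:9](C)=[O:4]`

Look at the ring of six atoms in which the bonds change: H1, C1, C6, O2, C9 and O4. Here is the step as drawn: `CC(C)O[CH2:1][CH2:6][O:2][C:9](C)=[O:4]>>C[C:9]([OH:4])=[O:2].CC(C)O[CH:1]=[CH2:6]`. Which atoms are these? H1 is bonded to C1, the carbon that also bears the isopropoxy oxygen. C6 is the neighbouring carbon, and it carries O2, the single-bonded oxygen of the acetate group. O4 is the carbonyl oxygen on C9.

What happens in the ring? H1-O4 forms, H1-C1 breaks and C6-O2 breaks. C1-C6 rises to a double bond, O2-C9 rises to a double bond, and C9-O4 drops to a single bond. As drawn, from left to right, this step is an ester pyrolysis (syn elimination of an acid from a carboxylic or carbonic ester).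

Now for the questions you should ask. How high is the climb through this ring? When you say "the barrier", which number do you mean? What becomes of that number when you change the kind of energy, or the level of theory?

We need a convention before any figure: energies are given in electronic energy at ωB97M-V/def2-TZVP//B3LYP-D3(BJ)/def2-SVP in the gas phase, unless something else is named, and a barrier is counted from the reactant at its lowest located minimum. On that footing, the saddle point of this step has a 54.9 kcal/mol barrier in electronic energy above the reactant at its lowest located minimum at ωB97M-V/def2-TZVP//B3LYP-D3(BJ)/def2-SVP in the gas phase.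

Now walk from one kind of energy to the next. Bring in the zero-point energy and you reach a 49.8 kcal/mol barrier in electronic energy with zero-point energy above the reactant at its lowest located minimum at ωB97M-V/def2-TZVP//B3LYP-D3(BJ)/def2-SVP in the gas phase. One rung on, the calculation has a 49.9 kcal/mol barrier in enthalpy above the reactant at its lowest located minimum at ωB97M-V/def2-TZVP//B3LYP-D3(BJ)/def2-SVP in the gas phase.

What is the free energy of activation? It is the height of the transition state over the reactant that enters the rate constant in transition state theory.

In the harmonic treatment, this step has a 49.6 kcal/mol barrier in free energy (harmonic, 1 atm) above the reactant at its lowest located minimum at ωB97M-V/def2-TZVP//B3LYP-D3(BJ)/def2-SVP in the gas phase. Handle the low modes the other way and you find a 49.8 kcal/mol barrier in free energy (low modes after Grimme, 1 atm) above the reactant at its lowest located minimum at ωB97M-V/def2-TZVP//B3LYP-D3(BJ)/def2-SVP in the gas phase. What about the standard state? The harmonic treatment then gives a 49.6 kcal/mol barrier in free energy (harmonic, 1 M) above the reactant at its lowest located minimum at ωB97M-V/def2-TZVP//B3LYP-D3(BJ)/def2-SVP in the gas phase, and the other treatment of the low modes gives a 49.8 kcal/mol barrier in free energy (low modes after Grimme, 1 M) above the reactant at its lowest located minimum at ωB97M-V/def2-TZVP//B3LYP-D3(BJ)/def2-SVP in the gas phase.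

And at the level that made the geometries? Going from electronic energy to free energy (low modes after Grimme, 1 atm) at B3LYP-D3(BJ)/def2-SVP in the gas phase lowers the barrier, counted from the reactant at its lowest located minimum, by 5.1 kcal/mol.

Now the level of theory. What do other levels give for the same structures? Keeping the structures of the saddle point and of the minima on both sides as B3LYP-D3(BJ)/def2-SVP gave them, the barrier in electronic energy above the reactant at its lowest located minimum in the gas phase is 50.7 kcal/mol at B3LYP-D3(BJ)/def2-SVP, 57.8 kcal/mol at M06-2X/def2-TZVP, 51.5 kcal/mol at PBE0-D3(BJ)/def2-TZVP, 54.5 kcal/mol at ωB97X-D/def2-TZVP and 54.9 kcal/mol at ωB97M-V/def2-TZVP.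

Set each one beside the level of the geometries. In electronic energy in the gas phase, the change from B3LYP-D3(BJ)/def2-SVP to M06-2X/def2-TZVP//B3LYP-D3(BJ)/def2-SVP raises the barrier, counted from the reactant at its lowest located minimum, by 7.1 kcal/mol. Next, in electronic energy in the gas phase, the change from B3LYP-D3(BJ)/def2-SVP to ωB97X-D/def2-TZVP//B3LYP-D3(BJ)/def2-SVP raises the barrier, counted from the reactant at its lowest located minimum, by 3.8 kcal/mol. Then, in electronic energy in the gas phase, the change from B3LYP-D3(BJ)/def2-SVP to PBE0-D3(BJ)/def2-TZVP//B3LYP-D3(BJ)/def2-SVP moves the barrier, counted from the reactant at its lowest located minimum, by 0.8 kcal/mol, which counts as about the same.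

Where does the step lead? One molecule becomes two, `CC(=O)O` and `C=COC(C)C`. The path ends with a reaction energy in electronic energy between the minima at the two ends of the path at ωB97M-V/def2-TZVP//B3LYP-D3(BJ)/def2-SVP in the gas phase that comes to 7.6 kcal/mol. The geometry level has a reaction energy in electronic energy between the minima at the two ends of the path at B3LYP-D3(BJ)/def2-SVP in the gas phase that comes to 6.7 kcal/mol.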